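Look at what sits on the reacting atoms in `Br/[CH:1]=[CH:3]/[CH:2]=[CH2:4].Fc1ccc([CH:7]=[O:9])cc1>>Fc1ccc([C@H:7]2[CH2:4][CH:2]=[CH:3][C@@H:1](Br)[O:9]2)cc1`. On the left you have two molecules. In the first, C1 carries the bromine, while C4 is a methylene end with hydrogens alone. C2 and C3 lie between them and carry one hydrogen each. In the second, C7 is the aldehyde carbon, bearing one hydrogen and a benzene ring with a fluorine at the opposite corner, and O9 is the carbonyl oxygen.

What changes on the way to the right side? Two bonds form: C4-C7 and C1-O9. C7-O9 drops to a single bond. C4-C2 and C3-C1 each drop to a single bond, and C2-C3 rises to a double bond. The ring of the product has six members: C7, C4, C2, C3, C1 and O9. The bromine stays on C1 and the fluorinated ring stays on C7.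

The step drawn here, read from left to right, is a hetero-Diels-Alder reaction of a diene with a heterodienophile.

The transition state in the calculation is endo, and its reacting atoms form a ring of six atoms. How high does it stand? And when you say "the barrier", which number do you mean? One saddle point can be quoted as several numbers, all of them correct.

Begin by fixing the ground: the setting, unless another is named: electronic energy, ωB97M-V/def2-TZVP//B3LYP-D3(BJ)/def2-SVP, the gas phase, with a barrier measured from the separated molecules. Our step then has a barrier that comes to 25.4 kcal/mol above the separated molecules, in electronic energy at ωB97M-V/def2-TZVP//B3LYP-D3(BJ)/def2-SVP in the gas phase.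

Now hold the structures still and change the level alone. Keeping the structures of the saddle point and of the minima on both sides as B3LYP-D3(BJ)/def2-SVP gave them, the barrier in electronic energy above the separated molecules in the gas phase is 21.2 kcal/mol at B3LYP-D3(BJ)/def2-SVP, 24.6 kcal/mol at B3LYP-D3(BJ)/def2-TZVP, 21.1 kcal/mol at PBE0-D3(BJ)/def2-TZVP, 27.4 kcal/mol at ωB97X-D/def2-TZVP and 25.4 kcal/mol at ωB97M-V/def2-TZVP.

How does each compare with the level that produced the geometries? Take the comparisons one at a time. To begin with, from B3LYP-D3(BJ)/def2-SVP to B3LYP-D3(BJ)/def2-TZVP//B3LYP-D3(BJ)/def2-SVP the barrier, counted from the separated molecules, rises by 3.4 kcal/mol; both barriers are in electronic energy in the gas phase. Next, from B3LYP-D3(BJ)/def2-SVP to PBE0-D3(BJ)/def2-TZVP//B3LYP-D3(BJ)/def2-SVP the barrier, counted from the separated molecules, moves by 0.1 kcal/mol: the two values count as about the same; both barriers are in electronic energy in the gas phase. Then, from B3LYP-D3(BJ)/def2-SVP to ωB97X-D/def2-TZVP//B3LYP-D3(BJ)/def2-SVP the barrier, counted from the separated molecules, rises by 6.2 kcal/mol; both barriers are in electronic energy in the gas phase.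

What remains? The surroundings of the molecules, with two solvents and two models of each. In the first model, the barrier, counted from the separated molecules, rises by 1.1 kcal/mol on the way from the gas phase into a conductor-like polarizable continuum model of acetonitrile, at B3LYP-D3(BJ)/def2-SVP, in electronic energy. With the second model of that solvent, the barrier, counted from the separated molecules, moves by 0.7 kcal/mol on the way from the gas phase into the SMD (solvation model based on density) continuum model of acetonitrile, at B3LYP-D3(BJ)/def2-SVP, in electronic energy: the two values count as about the same. Turn to the other solvent, and the barrier, counted from the separated molecules, moves by 0.7 kcal/mol on the way from the gas phase into a conductor-like polarizable continuum model of toluene, at B3LYP-D3(BJ)/def2-SVP, in electronic energy: the two values count as about the same. In its second model, the barrier, counted from the separated molecules, moves by 0.8 kcal/mol on the way from the gas phase into the SMD (solvation model based on density) continuum model of toluene, at B3LYP-D3(BJ)/def2-SVP, in electronic energy: the two values count as about the same.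

Where does the step lead? It ends at the six-membered ring `Fc1ccc([C@H]2CC=C[C@@H](Br)O2)cc1`. The step has a reaction energy that comes to -21.0 kcal/mol between the minima at the two ends of the path, in electronic energy at B3LYP-D3(BJ)/def2-SVP in the gas phase. It also has a reaction energy that comes to -23.1 kcal/mol between the minima at the two ends of the path, in electronic energy at ωB97M-V/def2-TZVP//B3LYP-D3(BJ)/def2-SVP in the gas phase.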